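At the reactant end of the path, before any bond has started to change, there are two partners to look at: an aryl azide and a short alkyne that carries a bromine. Written out with labels on the reacting atoms, the step is `Fc1ccc([N:3]=[N+:5]=[N-:9])cc1.C[C:1]#[C:2]Br>>C[c:1]1[n:9][n:5][n:3](-c2ccc(F)cc2)[c:2]1Br`. The step drawn here, read from left to right, is a 1,3-dipolar cycloaddition of an azide to an alkyne.

Take the azide. Its chain of three nitrogens runs N3, N5, N9. N3 is the inner end, bonded straight to the benzene ring. N5 is the middle nitrogen and carries a formal plus charge as drawn. N9 is the bare outer end and carries a formal minus charge. The benzene ring bears one other group, a fluorine, para to N3.

Now the alkyne. It has three carbons and one bromine. C1 and C2 are the two carbons of the triple bond. C1 carries a methyl group and C2 carries the bromine, so the two ends of the triple bond differ, and neither of them bears a hydrogen.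

Two new bonds have to form, and both of them join one partner to the other. N3-C2 forms between the nitrogen that bears the aryl group and the carbon that bears the bromine. N9-C1 forms between the outer nitrogen and the carbon that bears the methyl group. No bond breaks in the drawing: N3-N5, N5-N9 and C2-C1 all stay in place as links of the new ring.

The product is a triazole. Going round its ring of five atoms, one meets C1, N9, N5, N3 and C2, and then C1 again. The groups on that ring are easy to read off. The fluorinated aryl group stays on N3, the bromine stays on C2, and the methyl group stays on C1, while N5 and N9 carry no group at all. The bromine therefore ends up on the ring atom next to the aryl-bearing nitrogen, and the methyl group on the ring atom next to N9.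

Between the two ends of the path lies the saddle point, where the reacting atoms N3, N5, N9, C1 and C2 form a ring of five atoms.

Energies are electronic, at B3LYP-D3(BJ)/def2-SVP in the gas phase, counted from the complex of the two partners; how far a bond has come means the share made of its change in Wiberg bond order between the path's two ends. The barrier comes to 21.7 kcal/mol, the reaction energy to -64.7 kcal/mol. At the saddle point N3-C2 measures 2.26 Å (bond order 0.24) and N9-C1 measures 2.17 Å (bond order 0.29). At the saddle point the two forming bonds have come 21% of their way on the mean; its class, 145 steps computed alike, has a median of 22%, with eight of ten from 21% to 24%: this step lies at the lower edge of that span, within a point of its end. Of these steps the half with a reaction energy of -66.6 kcal/mol or under has its saddle points at a median of 21%, the other half at 22%: within a point of each other: in this class the two halves do not part; this step is of the less downhill half. Three classes, computed alike and ordered by their median reaction energies, each with that median and, behind it, the median of how far the bonds have come at its saddle points: this step's own class, 145 steps: -66.6 kcal/mol, 22%; 209 steps of the kind a four-electron ring opening of a 2H-oxete: -27.6 kcal/mol, 48%; 408 steps of the kind a cheletropic loss of sulfur dioxide from a 3-sulfolene to a diene: +1.1 kcal/mol, 54%. On a next step of this step's class allow for 2 points to either side of the class's median: eight of ten or more of its steps lie within that. At the more reliable ωB97M-V/def2-TZVP the median reaction energy for the cheletropic loss of sulfur dioxide from a 3-sulfolene to a diene would be about +14 kcal/mol in place of +1.1 kcal/mol.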